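The bicyclic reactant `C[C@@:2]12[CH:6]=[CH:3][C@@H:9]([CH2:8][CH2:1]1)[C:7](C#N)=[C:4]2C` has two bridgeheads, C2 and C9. C2 carries a methyl group and C9 a hydrogen. Next to C2 stands C4 with a second methyl group, and next to C9 stands C7 with the cyano group; C7 and C4 share a double bond. C6 and C3 share a double bond in the other unsaturated bridge, and the saturated bridge runs through C8 and C1, which carry no substituent.

The step as drawn is `C[C@@:2]12[CH:6]=[CH:3][C@@H:9]([CH2:8][CH2:1]1)[C:7](C#N)=[C:4]2C>>C[c:2]1[cH:6][cH:3][cH:9][c:7](C#N)[c:4]1C.[CH2:8]=[CH2:1]`. As drawn, from left to right, this step is a retro-Diels-Alder loss of an alkene from a bicyclooctadiene to an arene.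

Two bonds break, C2-C1 and C9-C8, and C8-C1 rises to a double bond in the departing alkene. The atoms C2, C6, C3, C9, C7 and C4 stay in one ring, which becomes the ring of the arene. The methyl groups stay on C2 and C4, and the cyano group stays on C7.

How high is the barrier to this loss? What becomes of that figure as the kind of energy is varied? From which minimum is it counted? And where does the step end, relative to its start?

The level is ωB97M-V/def2-TZVP//B3LYP-D3(BJ)/def2-SVP in the gas phase, the energies are given in electronic energy and a barrier is counted from the reactant at its lowest located minimum, unless something else is named. For the saddle point of this step, the calculation finds a 36.0 kcal/mol barrier at ωB97M-V/def2-TZVP//B3LYP-D3(BJ)/def2-SVP in the gas phase, in electronic energy, above the reactant at its lowest located minimum.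

Zero-point energy is the vibrational energy that a molecule retains even in its lowest vibrational state. With that term included, the step faces a 33.3 kcal/mol barrier at ωB97M-V/def2-TZVP//B3LYP-D3(BJ)/def2-SVP in the gas phase, in electronic energy with zero-point energy, above the reactant at its lowest located minimum. Going from electronic energy to electronic energy with zero-point energy at B3LYP-D3(BJ)/def2-SVP in the gas phase lowers the barrier, counted from the reactant at its lowest located minimum, by 2.7 kcal/mol.

Enthalpy is the next kind, and here the step has a 33.7 kcal/mol barrier at ωB97M-V/def2-TZVP//B3LYP-D3(BJ)/def2-SVP in the gas phase, in enthalpy, above the reactant at its lowest located minimum. Going from electronic energy to enthalpy at B3LYP-D3(BJ)/def2-SVP in the gas phase lowers the barrier, counted from the reactant at its lowest located minimum, by 2.3 kcal/mol.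

In free energy, the computed value is a 32.8 kcal/mol barrier at ωB97M-V/def2-TZVP//B3LYP-D3(BJ)/def2-SVP in the gas phase, in free energy (harmonic, 1 atm), above the reactant at its lowest located minimum. Going from electronic energy to free energy (harmonic, 1 atm) at B3LYP-D3(BJ)/def2-SVP in the gas phase lowers the barrier, counted from the reactant at its lowest located minimum, by 3.2 kcal/mol. The treatment of the low modes comes next, and it brings a 32.8 kcal/mol barrier at ωB97M-V/def2-TZVP//B3LYP-D3(BJ)/def2-SVP in the gas phase, in free energy (low modes after Grimme, 1 atm), above the reactant at its lowest located minimum. The other standard state gives a 32.8 kcal/mol barrier at ωB97M-V/def2-TZVP//B3LYP-D3(BJ)/def2-SVP in the gas phase, in free energy (harmonic, 1 M), above the reactant at its lowest located minimum. With that standard state and the low-mode treatment in place, the calculation arrives at a 32.8 kcal/mol barrier at ωB97M-V/def2-TZVP//B3LYP-D3(BJ)/def2-SVP in the gas phase, in free energy (low modes after Grimme, 1 M), above the reactant at its lowest located minimum.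

Every barrier quoted so far starts from the reactant at its lowest located minimum. The minimum at the reactant end of the path is a starting point of its own, and from it the step has a 36.0 kcal/mol barrier at ωB97M-V/def2-TZVP//B3LYP-D3(BJ)/def2-SVP in the gas phase, in electronic energy, above the minimum at the reactant end of the path.

Where does the step lead? The path shows a reaction energy of 1.8 kcal/mol at ωB97M-V/def2-TZVP//B3LYP-D3(BJ)/def2-SVP in the gas phase, in electronic energy, between the minima at the two ends of the path. The path also shows a reaction energy of -2.8 kcal/mol at B3LYP-D3(BJ)/def2-SVP in the gas phase, in electronic energy, between the minima at the two ends of the path.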